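`O=[C:9]1[CH:4]=[C:5](c2ccoc2)[C@@H:6]1F`

We have a carbonyl carbon, C9, bonded to a carbon that carries fluorine, C6, and a furan ring on C5, in this reaction: `O=[C:9]1[CH:4]=[C:5](c2ccoc2)[C@@H:6]1F>>O=[C:9]=[CH:4]/[C:5](c1ccoc1)=[CH:6]\F`. C4, the other neighbour of C9, carries a hydrogen and is joined to C5 by a double bond. These four carbons make up a four-membered ring on the left-hand side. Reading from left to right, C9-C6 breaks, C9-C4 rises to a double bond, C5-C6 rises to a double bond and C4-C5 drops to a single bond. As drawn, from left to right, this step is an electrocyclic ring opening of a cyclobutenone to a vinylketene.

On the board we hold the saddle point and the minima on both sides as optimised at B3LYP-D3(BJ)/def2-SVP. Each of the other levels is a single point on those structures. How high is the barrier to breaking C9-C6 at the geometry's own level? What do the other two levels give on the same structures? And how far does each of them sit from the first number? Before we write anything down, a word on convention: energies are given in electronic energy at B3LYP-D3(BJ)/def2-SVP in the gas phase, unless something else is named, and a barrier is counted from the reactant at its lowest located minimum.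

We begin at the geometry's own level, where the calculation has a barrier in electronic energy above the reactant at its lowest located minimum at B3LYP-D3(BJ)/def2-SVP in the gas phase that comes to 34.7 kcal/mol. The first single point brings a barrier in electronic energy above the reactant at its lowest located minimum at B3LYP-D3(BJ)/6-31G(d)//B3LYP-D3(BJ)/def2-SVP in the gas phase that comes to 35.2 kcal/mol. The second single point brings a barrier in electronic energy above the reactant at its lowest located minimum at B3LYP-D3(BJ)/def2-TZVP//B3LYP-D3(BJ)/def2-SVP in the gas phase that comes to 33.8 kcal/mol.

Now the two sides themselves: how does the open chain stand against the ring? We start again with the geometry's own level and write down a reaction energy in electronic energy between the separate, relaxed molecules of the two sides at B3LYP-D3(BJ)/def2-SVP in the gas phase that comes to -1.5 kcal/mol. The first single point puts there a reaction energy in electronic energy between the separate, relaxed molecules of the two sides at B3LYP-D3(BJ)/6-31G(d)//B3LYP-D3(BJ)/def2-SVP in the gas phase that comes to 0.5 kcal/mol. The second has a reaction energy in electronic energy between the separate, relaxed molecules of the two sides at B3LYP-D3(BJ)/def2-TZVP//B3LYP-D3(BJ)/def2-SVP in the gas phase that comes to -2.1 kcal/mol.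

We return to the barrier and set each single point against the geometry's own level, in the same order. For the first of them, going from B3LYP-D3(BJ)/def2-SVP to B3LYP-D3(BJ)/6-31G(d)//B3LYP-D3(BJ)/def2-SVP, in electronic energy in the gas phase, moves the barrier, counted from the reactant at its lowest located minimum, by 0.6 kcal/mol, which counts as about the same. And for the second, going from B3LYP-D3(BJ)/def2-SVP to B3LYP-D3(BJ)/def2-TZVP//B3LYP-D3(BJ)/def2-SVP, in electronic energy in the gas phase, moves the barrier, counted from the reactant at its lowest located minimum, by 0.8 kcal/mol, which counts as about the same.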